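`O=c1o[cH:3][cH:6][cH:8][cH:5]1.[CH:9]#[CH:1]>>O=C1O[C@H:3]2[CH:6]=[CH:8][C@@H:5]1[CH:9]=[CH:1]2`

`O=c1o[cH:3][cH:6][cH:8][cH:5]1.c1coc([C:9]#[CH:1])n1>>O=C1O[C@@H:3]2[CH:6]=[CH:8][C@H:5]1[C:9](c1ncco1)=[CH:1]2`

As drawn, from left to right, either reaction is a Diels-Alder reaction of a 2-pyrone with an alkyne.

The diene is the same in both reactions: an unsubstituted pyrone, a six-membered ring of five carbons and one oxygen, with a carbonyl group on a ring carbon next to the ring oxygen. Its C3 is bonded to the ring oxygen and its C5 to the carbonyl carbon, and C6 and C8 lie between them. The two alkyne carbons are C9 and C1. In both members two bonds form, C5-C9 and C3-C1, and no bond breaks as drawn. C5-C8 drops to a single bond, as does C6-C3; C8-C6 rises to a double bond, and the C9-C1 triple bond becomes a double bond. The alkyne of the hydrogen member is ethyne, with one hydrogen on each of C9 and C1. The oxazol-2-yl member has an oxazol-2-yl group on C9 in place of that hydrogen: a five-membered ring of three carbons, one nitrogen and one oxygen, joined through the carbon between nitrogen and oxygen. This group sits directly on an atom that gains a bond, and C1 keeps its hydrogen. Each product is a bridged bicyclic lactone with C3 and C5 as bridgeheads, linked by the ester unit, by the C8-C6 double bond and by the C9-C1 double bond.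

A gap is called only where it is larger than 1.0 kcal/mol; a barrier means, for both members, the height above the separated molecules; all barriers here are electronic energies in the gas phase; each structure is the one optimised at B3LYP-D3(BJ)/def2-SVP, whatever the level of its energy. The hydrogen member's barrier stands at 26.2 kcal/mol and the oxazol-2-yl member's at 25.6 kcal/mol at B3LYP/def2-SVP; with 0.6 kcal/mol between the two, the barriers are too close to call. At B3LYP-D3(BJ)/def2-SVP the barrier is 19.6 kcal/mol for the hydrogen member and 16.8 kcal/mol for the oxazol-2-yl member; the gap is 2.8 kcal/mol, and the lower barrier is the oxazol-2-yl member's. The barriers move by -6.6 kcal/mol for the hydrogen member and by -8.8 kcal/mol for the oxazol-2-yl member between B3LYP/def2-SVP and B3LYP-D3(BJ)/def2-SVP: the gap (the oxazol-2-yl member's barrier less the hydrogen member's) goes from -0.6 kcal/mol to -2.8 kcal/mol and so moves by 2.2 kcal/mol. Over 550 counted pairs, made of 320 reactions of this class, a single barrier moves by a median of 9.2 kcal/mol, the gap of a pair by a median of 1.0 kcal/mol, signs left aside; eight of ten gaps stay within 2.0 kcal/mol; taken over the 342 pairs whose gap is called at B3LYP/def2-SVP: the same order at B3LYP-D3(BJ)/def2-SVP in 246, the other order in 6, too close to call in 90; this pair is among those counted. If a further pair of this class is in question, the gap at B3LYP/def2-SVP carries over to B3LYP-D3(BJ)/def2-SVP as it is, within 2.0 kcal/mol in eight cases of ten; a single barrier is another matter: its median move, 9.2 kcal/mol, is at least twice the gap's, 1.0 kcal/mol; what is counted is what the change of level does to a pair's gap, not the error of either level. With 2.2 kcal/mol, the move of this pair's gap lies beyond the allowance of 2.0 kcal/mol; and an order that cannot be called at B3LYP/def2-SVP is called at B3LYP-D3(BJ)/def2-SVP: the lower barrier is the oxazol-2-yl member's.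

How often such an estimate holds was counted on some computed cases of the class; for further cases it may hold less often.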